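In `N#CC[C@H:4]1[CH:1]=[CH:7][C:8]1=O>>N#CC/[CH:4]=[CH:1]/[CH:7]=[C:8]=O`, C8-C4 breaks and no bond forms. C8-C4 is the ring bond between the carbonyl carbon C8 and C4, the atom that carries the side chain with the cyano group. Three neighbouring bonds have to adjust as well. C1-C4 rises to a double bond, C7-C1 drops to a single bond, and C8-C7 rises to a double bond.

What does that do to the skeleton? The reactant holds a ring of four atoms: C4, C1, C7 and C8. The product is an open chain with a trans double bond between C4 and C1, and it ends in C7, C8 and the oxygen, joined by two double bonds. The stereocentre at C4 is gone, and the cyano group and its methylene stay as drawn. As drawn, from left to right, this step is an electrocyclic ring opening of a cyclobutenone to a vinylketene.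

Where do the structures come from? The saddle point and the minima on both sides were optimised at B3LYP-D3(BJ)/def2-SVP, and each other level named below is a single point on those geometries. Two questions stay open: how high is the saddle point, and where does the open chain lie relative to the ring? And what does each further level give for these two numbers?

Take the level of the geometry. What follows is electronic energy at B3LYP-D3(BJ)/def2-SVP in the gas phase, with each barrier counted from the reactant at its lowest located minimum, wherever nothing else is named. For `N#CC[C@H]1C=CC1=O` the calculation finds a barrier of 24.3 kcal/mol above the reactant at its lowest located minimum, in electronic energy at B3LYP-D3(BJ)/def2-SVP in the gas phase. The open chain `N#CC/C=C/C=C=O` comes out with a reaction energy of -6.0 kcal/mol between the reactant and the product, each at its lowest located minimum, in electronic energy at B3LYP-D3(BJ)/def2-SVP in the gas phase.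

What does a second functional give on the basis set of the geometry? PBE0-D3(BJ)/def2-SVP has a functional of its own and the basis set of the geometry's level. Its single point gives a barrier of 26.8 kcal/mol above the reactant at its lowest located minimum, in electronic energy at PBE0-D3(BJ)/def2-SVP//B3LYP-D3(BJ)/def2-SVP in the gas phase. For the ring and the open chain it gives a reaction energy of -1.5 kcal/mol between the reactant and the product, each at its lowest located minimum, in electronic energy at PBE0-D3(BJ)/def2-SVP//B3LYP-D3(BJ)/def2-SVP in the gas phase. From B3LYP-D3(BJ)/def2-SVP to PBE0-D3(BJ)/def2-SVP//B3LYP-D3(BJ)/def2-SVP the barrier, counted from the reactant at its lowest located minimum, rises by 2.5 kcal/mol; both barriers are in electronic energy in the gas phase.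

And the third level? M06-2X/6-311+G(d,p) has a functional and a basis set of its own. Here the saddle point stands at a barrier of 27.0 kcal/mol above the reactant at its lowest located minimum, in electronic energy at M06-2X/6-311+G(d,p)//B3LYP-D3(BJ)/def2-SVP in the gas phase. The open chain comes out with a reaction energy of -4.3 kcal/mol between the reactant and the product, each at its lowest located minimum, in electronic energy at M06-2X/6-311+G(d,p)//B3LYP-D3(BJ)/def2-SVP in the gas phase. From B3LYP-D3(BJ)/def2-SVP to M06-2X/6-311+G(d,p)//B3LYP-D3(BJ)/def2-SVP the barrier, counted from the reactant at its lowest located minimum, rises by 2.7 kcal/mol; both barriers are in electronic energy in the gas phase.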